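Bonds to make and break in `C[C:1](Cl)=[C:8]=O.C[C:2]1=[CH:9]C1>>C[C@:1]1(Cl)[C:8](=O)[C@@H:9]2C[C@:2]12C`: C1-C2 forms, C8-C9 forms, C1-C8 drops to a single bond and C9-C2 drops to a single bond. Note for later: nothing comes apart completely here, since both old double bonds survive as single bonds in the product.

Left side, one partner at a time. In the ketene `C[C:1](Cl)=[C:8]=O`, C1 carries a methyl group and a chlorine atom and is double-bonded to C8. C8 is double-bonded to the oxygen as well and has no substituent of its own. The other partner, `C[C:2]1=[CH:9]C1`, is a cyclopropene. C2 carries a methyl group, C9 carries one hydrogen, the double bond joins the two, and a methylene carbon closes the ring by bonding to both.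

Now the pairing. C1 bonds to C2, so the two methyl-bearing carbons end up neighbours. C8 bonds to C9, so the carbonyl carbon ends up next to the carbon that keeps the lone hydrogen. Walking round from C1 through C8, C9 and C2 brings me back to C1.

Check against the product `C[C@:1]1(Cl)[C:8](=O)[C@@H:9]2C[C@@:2]21C`. As drawn it holds a four-membered ring and a three-membered ring sharing one edge, a cyclobutanone fused to a cyclopropane. The shared edge is C9-C2, the old double bond of the cyclopropene. C8 keeps its oxygen as a ketone. C1 now bears methyl, chlorine, C8 and C2. C2 bears methyl, C1, C9 and the methylene carbon. C9 bears hydrogen, C8, C2 and the methylene carbon. That makes three stereocentres in the drawing, at C1, C2 and C9.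

Energies are electronic, at B3LYP-D3(BJ)/def2-SVP; the barrier is counted from the complex of the two partners; each number in a solvent rests on single points at the gas-phase geometries and is set against the gas phase; 0.5 kcal/mol or less counts as about the same.

For this step the calculation finds a barrier of 8.8 kcal/mol in the gas phase.

With the conductor-like model, acetonitrile lowers the barrier by 2.4 kcal/mol; toluene lowers it by 1.3 kcal/mol.

With SMD, acetonitrile lowers the barrier by 2.3 kcal/mol; toluene lowers it by 1.2 kcal/mol.

For each solvent the two continuum models, the conductor-like one and SMD, give barriers within 0.5 kcal/mol of each other.

Charges are IAO charges.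

The labelled atoms are, as drawn, C1 and C8 of the ketene and C2 and C9 of the cyclopropene: C1-C2 and C8-C9 form, while C1-C8 and C9-C2 each drop to a single bond.

Signs aside, the labelled atoms bear about as much charge at the transition state as at the reactant end of the path.

Take 100 steps computed alike whose labelled atoms bear about as much charge, signs aside, at the transition state: acetonitrile in the conductor-like model lowers the barrier in 51 of them, leaves it about the same in 33 and raises it in 16; this step is among the 51 with the lower barrier; in SMD acetonitrile lowers this step's barrier.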